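Bonds to make in `C/[CH:4]=[N+:6](/C)[O-:7].CS(=O)(=O)[C:2]#[N:3]>>CS(=O)(=O)[C:2]1=[N:3][C@@H:4](C)[N:6](C)[O:7]1`: C4-N3 and O7-C2. Nothing is drawn as breaking outright. C4-N6 drops to a single bond, and N3-C2 goes from a triple bond to a double bond. N6 and O7 are joined by a single bond on both sides of the drawing, though the formal charges on those two atoms are gone in the product. C4 carries a methyl group and a hydrogen, N6 carries a methyl group, and C2 carries the methylsulfonyl group. The product ring has five atoms: C2, N3, C4, N6 and O7.

As drawn, from left to right, this step is a 1,3-dipolar cycloaddition of a nitrone to a nitrile.

What, then, is "the barrier" of this one saddle point? Which kind of energy is being quoted, and from which zero? How far does the number move with each choice? Note to self: every number below belongs to the same saddle point, so the kind and the zero have to stay attached whenever I quote one.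

The convention comes now: unless something else is named, an energy here is an electronic energy at ωB97M-V/def2-TZVP on geometries from B3LYP-D3(BJ)/def2-SVP in the gas phase, and a barrier is counted from the separated molecules. The saddle point has a barrier in electronic energy above the separated molecules at ωB97M-V/def2-TZVP//B3LYP-D3(BJ)/def2-SVP in the gas phase that comes to 4.3 kcal/mol.

Now along the kinds of energy, one stop at a time. Zero-point motion goes in next, and the saddle point has a barrier in electronic energy with zero-point energy above the separated molecules at ωB97M-V/def2-TZVP//B3LYP-D3(BJ)/def2-SVP in the gas phase that comes to 6.1 kcal/mol. Enthalpy is the next stop, with a barrier in enthalpy above the separated molecules at ωB97M-V/def2-TZVP//B3LYP-D3(BJ)/def2-SVP in the gas phase that comes to 5.3 kcal/mol. Then comes free energy, where the calculation has a barrier in free energy (harmonic, 1 atm) above the separated molecules at ωB97M-V/def2-TZVP//B3LYP-D3(BJ)/def2-SVP in the gas phase that comes to 19.3 kcal/mol. The Grimme treatment of the low modes brings a barrier in free energy (low modes after Grimme, 1 atm) above the separated molecules at ωB97M-V/def2-TZVP//B3LYP-D3(BJ)/def2-SVP in the gas phase that comes to 20.0 kcal/mol.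

A standard state is the reference concentration or pressure of each dissolved species to which a free energy refers. On the molar reference, the harmonic treatment has a barrier in free energy (harmonic, 1 M) above the separated molecules at ωB97M-V/def2-TZVP//B3LYP-D3(BJ)/def2-SVP in the gas phase that comes to 17.4 kcal/mol. The Grimme version on that reference has a barrier in free energy (low modes after Grimme, 1 M) above the separated molecules at ωB97M-V/def2-TZVP//B3LYP-D3(BJ)/def2-SVP in the gas phase that comes to 18.1 kcal/mol.

What happens when the zero moves from the separated molecules to the complex that they form? That zero brings a barrier in electronic energy above the complex of the two partners at ωB97M-V/def2-TZVP//B3LYP-D3(BJ)/def2-SVP in the gas phase that comes to 15.6 kcal/mol. For the free energy with Grimme low modes, the same saddle point has a barrier in free energy (low modes after Grimme, 1 atm) above the complex of the two partners at ωB97M-V/def2-TZVP//B3LYP-D3(BJ)/def2-SVP in the gas phase that comes to 17.9 kcal/mol.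

How far apart do the two zeros lie? Counted from the complex of the two partners the barrier in electronic energy at B3LYP-D3(BJ)/def2-SVP in the gas phase is 16.0 kcal/mol higher than counted from the separated molecules. The depth of the complex is no sharp number here: in a double-zeta basis close partners borrow each other's basis functions, and that lowers both the complex and the transition state by a few kcal/mol against the separated molecules.

Where does the step lead? To `C[C@@H:4]1[N:3]=[C:2](S(C)(=O)=O)[O:7][N:6]1C`, with the new ring closed through C2, N3, C4, N6 and O7. The step has a -20.4 kcal/mol reaction energy in electronic energy between the minima at the two ends of the path at ωB97M-V/def2-TZVP//B3LYP-D3(BJ)/def2-SVP in the gas phase. The path also has a -15.9 kcal/mol reaction energy in electronic energy between the minima at the two ends of the path at B3LYP-D3(BJ)/def2-SVP in the gas phase.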